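The question is which bonds change between the two sides of `COC(=O)[C:7](S(C)(=O)=O)=[N+:2]=[N-:1].c1cc([C:3]#[CH:4])ccn1>>COC(=O)[C@@:7]1(S(C)(=O)=O)[N:2]=[N:1][CH:4]=[C:3]1c1ccncc1`, and what correction belongs to its reaction energy.

The step drawn here, read from left to right, is a 1,3-dipolar cycloaddition of a diazo compound to an alkyne.

The ring of atoms in which the bonds change runs from C7 through N2, N1, C4 and C3 back to C7, and it exists only on the product side, in `COC(=O)[C@@:7]1(S(C)(=O)=O)[N:2]=[N:1][CH:4]=[C:3]1c1ccncc1`. On the reactant side these atoms belong to two separate molecules. The diazo compound `COC(=O)[C:7](=[N+:2]=[N-:1])S(C)(=O)=O` supplies C7, N2 and N1 as an open chain, with a formal positive charge on N2 and a formal negative charge on N1. The alkyne `[CH:4]#[C:3]c1ccncc1` supplies C3 and C4, joined by a triple bond at the end of the molecule. The product is one molecule with no formal charges. Two bonds are new: C7-C3 joins the diazo carbon to the inner alkyne carbon, and N1-C4 joins the terminal nitrogen to the outer alkyne carbon. C7-N2 drops to a single bond, and C3-C4 drops from a triple to a double bond. No bond between the labelled atoms is lost outright. At C7 stand a methyl ester group and a methylsulfonyl group, attached through sulfur, and C7 ends as a stereocentre in the ring, drawn in one configuration. At C3 stands a pyridine ring, attached at the carbon opposite its ring nitrogen. C4 carries a hydrogen atom. N2 and N1 carry no substituent.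

A single level serves throughout, B3LYP-D3(BJ)/def2-SVP in the gas phase, for geometries and harmonic frequencies too; throughout this class two molecules become one; both reaction energies are taken between the separate, relaxed molecules of the two sides, the reactant side's energy being taken off the product side's; 298.15 K, every species an ideal gas at 1 atm. The correction of this step is +17.8 kcal/mol: its reaction energy is -53.0 kcal/mol in electronic energy and -35.2 kcal/mol in free energy. Two molecules end as one, so free motion has turned into vibration: the entropy term alone comes to +14.9 kcal/mol; the remaining +2.9 kcal/mol of the correction comes from zero-point energy and thermal enthalpy. Class aside, over 22,021 computed steps in which two molecules become one, none larger than 28 non-hydrogen atoms, the correction has a median of +18.1 kcal/mol, and four in five lie between +16.1 kcal/mol and +19.7 kcal/mol; without a class to go by, the estimate is the electronic reaction energy plus 18.1 kcal/mol, give or take 2.0 kcal/mol. The margin is too narrow for some kinds of joining, though, whose correction is only about 15 kcal/mol. Counting this class alone, 479 steps give a median correction of +17.6 kcal/mol, four in five between +15.8 kcal/mol and +19.3 kcal/mol; this step lies inside that range. The class's rule gives a further step's reaction energy in free energy as its electronic reaction energy plus 17.6 kcal/mol, give or take 1.8 kcal/mol, as far as that range reaches from the median; the two margins come from how far the corrections scatter; the error of the level itself is in neither. For this step the coarser estimate is -34.9 kcal/mol, the computed value -35.2 kcal/mol: 0.3 kcal/mol away, inside the coarser rule's margin of 2.0 kcal/mol. By the class's rule the estimate is -53.0 kcal/mol plus 17.6 kcal/mol, or -35.4 kcal/mol: a gap of 0.2 kcal/mol to the computed -35.2 kcal/mol, inside that rule's margin of 1.8 kcal/mol; the nearer estimate is the class's. B3LYP-D3(BJ)/def2-SVP puts this step's electronic reaction energy too low: on the same geometries ωB97M-V/def2-TZVP gives -46.9 kcal/mol.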